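The step under discussion is `N#CC[C:6](CC#N)=[O+:9][O-:7].[NH3:2]>>N#CC[C:6](CC#N)([O:9][OH:7])[NH2:2]`. As drawn, C6 carries two methylene arms, each ending in a cyano group, and a double bond to O9; O9 bears a positive formal charge and is joined to O7, which bears a negative one. Partner A is `N#CC[C:6](CC#N)=[O+:9][O-:7]`, which bears C6, O7 and O9, and partner B is `[NH3:2]`, which bears H2 and N2. As drawn, from left to right, this step is an addition of an N-H bond across a carbonyl oxide.

The drawn structures fix the changes in bonding. Two bonds form, C6-N2 and O7-H2, while N2-H2 breaks, and C6-O9 drops to a single bond. In the product, C6 holds the nitrogen and a chain of two oxygens ending in H2. The drawing leaves several questions open. Which partner gives electrons to the other? How far has each bond come at the transition state, and where between reactant and product does that point lie? How high is the barrier, and where does the step end?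

The frontier orbitals bear on the first question. The calculation places the HOMO of partner B at -6.9 eV at B3LYP-D3(BJ)/def2-SVP and the LUMO of partner A at -3.1 eV at B3LYP-D3(BJ)/def2-SVP. Across the pair, the gap from the HOMO of partner B to the LUMO of partner A at B3LYP-D3(BJ)/def2-SVP, 3.8 eV, is smaller than the gap from the HOMO of partner A to the LUMO of partner B at B3LYP-D3(BJ)/def2-SVP, 8.8 eV. For the quantities that follow, the bond orders are of Wiberg's kind, in the IAO basis and the charges are IAO charges, at B3LYP-D3(BJ)/def2-SVP. On the flow of electrons, partner B has given up 0.22 e of charge at the transition state.

The optimised saddle point has 2.10 Å for C6-N2 and 1.97 Å for O7-H2 and 1.04 Å for N2-H2 at the transition state. For comparison, the path starts with N2-H2 measuring 1.02 Å at the reactant end of the path. It finishes with C6-N2 measuring 1.44 Å at the product end of the path and O7-H2 measuring 0.98 Å.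

How far has each bond travelled by the saddle point? C6-N2 has made 28% of its change in bond order at the transition state. For the passage of H2, O7-H2 has made 8% of its change in bond order, and N2-H2 has made 9% of its change in bond order. The drawn double bond between C6 and O9 stands at a C6-O9 bond order of 1.39. On average the three forming and breaking bonds stand at 15% of their change in bond order, and this is an early transition state.

What of the sequence along the path? Along the path C6-N2 changes before N2-H2, while along the path O7-H2 and N2-H2 change together. The path runs in two stages through a single transition state, with no minimum between them.

That leaves the energies. Here the level is ωB97M-V/def2-TZVP//B3LYP-D3(BJ)/def2-SVP in the gas phase, energies are told in electronic energy and a barrier is measured from the complex of the two partners, save where something else is named. The climb to the saddle point comes out as a 2.7 kcal/mol barrier at ωB97M-V/def2-TZVP//B3LYP-D3(BJ)/def2-SVP in the gas phase, in electronic energy, above the complex of the two partners. The step ends with a reaction energy of -41.5 kcal/mol at ωB97M-V/def2-TZVP//B3LYP-D3(BJ)/def2-SVP in the gas phase, in electronic energy, between the minima at the two ends of the path.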